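Two bonds have to be broken in `CCO[C:1]1=[C:8](Cl)[C@@H:3]2CC[C@H:2]1[C:5]2=[O:4]>>CCO[C:1]1=[CH:2]CC[CH:3]=[C:8]1Cl.[C-:5]#[O+:4]`, C3-C5 and C2-C5, and no new bond between atoms that were apart has to be made. In the reactant, a six-membered ring runs through C1, C8, C3, two methylene groups and C2, and the carbonyl carbon C5 bridges C2 and C3 across that ring. C1 carries the ethoxy group and C8 carries the chlorine. The double bond of the reactant lies between C1 and C8. The remaining changes stay inside the ring and the carbonyl group: C8-C1 drops to a single bond, C3-C8 rises to a double bond, and C1-C2 rises to a double bond. C5 leaves with O4, and C5-O4, drawn double in the ketone, is drawn triple in carbon monoxide. The six-membered ring remains as the diene, its two double bonds joined by C8-C1.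

The step drawn here, read from left to right, is a cheletropic loss of carbon monoxide from a cyclic ketone to a diene.

The saddle point of this step and the minima on both sides were optimised at B3LYP-D3(BJ)/def2-SVP in the gas phase, and every other level that appears is a single point on those geometries. How high does the saddle point stand above the reactant? How far does that number differ from level to level, and what reaction energy does each level give for the step?

Unless something else is named, an energy here is an electronic energy at B3LYP-D3(BJ)/def2-SVP in the gas phase, and a barrier is counted from the reactant at its lowest located minimum. The step has a barrier of 35.7 kcal/mol in electronic energy above the reactant at its lowest located minimum at B3LYP-D3(BJ)/def2-SVP in the gas phase. The first single point on the same structures yields a barrier of 34.7 kcal/mol in electronic energy above the reactant at its lowest located minimum at B3LYP/6-31G(d)//B3LYP-D3(BJ)/def2-SVP in the gas phase. The next one comes to a barrier of 36.3 kcal/mol in electronic energy above the reactant at its lowest located minimum at M06-2X/def2-TZVP//B3LYP-D3(BJ)/def2-SVP in the gas phase. Then come two single points with the same functional on two basis sets, a barrier of 42.3 kcal/mol in electronic energy above the reactant at its lowest located minimum at PBE0-D3(BJ)/def2-SVP//B3LYP-D3(BJ)/def2-SVP in the gas phase and a barrier of 39.3 kcal/mol in electronic energy above the reactant at its lowest located minimum at PBE0-D3(BJ)/def2-TZVP//B3LYP-D3(BJ)/def2-SVP in the gas phase. The series closes with a barrier of 40.3 kcal/mol in electronic energy above the reactant at its lowest located minimum at ωB97X-D/def2-TZVP//B3LYP-D3(BJ)/def2-SVP in the gas phase.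

Now the products, the diene `CCOC1=CCCC=C1Cl` and carbon monoxide `[C-]#[O+]`, each taken on its own. The geometry's own level assigns the step a 10.2 kcal/mol reaction energy in electronic energy between the separate, relaxed molecules of the two sides at B3LYP-D3(BJ)/def2-SVP in the gas phase. The single points on these minima give a 5.5 kcal/mol reaction energy in electronic energy between the separate, relaxed molecules of the two sides at B3LYP/6-31G(d)//B3LYP-D3(BJ)/def2-SVP in the gas phase and a 3.7 kcal/mol reaction energy in electronic energy between the separate, relaxed molecules of the two sides at M06-2X/def2-TZVP//B3LYP-D3(BJ)/def2-SVP in the gas phase. The pair with the shared functional comes to a 20.8 kcal/mol reaction energy in electronic energy between the separate, relaxed molecules of the two sides at PBE0-D3(BJ)/def2-SVP//B3LYP-D3(BJ)/def2-SVP in the gas phase and a 15.8 kcal/mol reaction energy in electronic energy between the separate, relaxed molecules of the two sides at PBE0-D3(BJ)/def2-TZVP//B3LYP-D3(BJ)/def2-SVP in the gas phase. The series closes with an 8.2 kcal/mol reaction energy in electronic energy between the separate, relaxed molecules of the two sides at ωB97X-D/def2-TZVP//B3LYP-D3(BJ)/def2-SVP in the gas phase.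

What remains is the shift of each barrier against the level at which the structures were optimised. Taking the levels in the same order, in electronic energy in the gas phase, the change from B3LYP-D3(BJ)/def2-SVP to M06-2X/def2-TZVP//B3LYP-D3(BJ)/def2-SVP moves the barrier, counted from the reactant at its lowest located minimum, by 0.6 kcal/mol, which counts as about the same. For the next single point, in electronic energy in the gas phase, the change from B3LYP-D3(BJ)/def2-SVP to PBE0-D3(BJ)/def2-SVP//B3LYP-D3(BJ)/def2-SVP raises the barrier, counted from the reactant at its lowest located minimum, by 6.7 kcal/mol. With the second basis set of that pair, in electronic energy in the gas phase, the change from B3LYP-D3(BJ)/def2-SVP to PBE0-D3(BJ)/def2-TZVP//B3LYP-D3(BJ)/def2-SVP raises the barrier, counted from the reactant at its lowest located minimum, by 3.7 kcal/mol. Closing the series, in electronic energy in the gas phase, the change from B3LYP-D3(BJ)/def2-SVP to ωB97X-D/def2-TZVP//B3LYP-D3(BJ)/def2-SVP raises the barrier, counted from the reactant at its lowest located minimum, by 4.6 kcal/mol.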